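`C/[CH:8]=[CH:9]/Br.Fc1cc(F)cc([C:1](=[O:4])[O:5][OH:2])c1>>C[C@H:8]1[C@H:9](Br)[O:2]1.Fc1cc(F)cc([C:1]([OH:4])=[O:5])c1`

`C/[CH:8]=[CH:9]/C.Fc1cc(F)cc([C:1](=[O:4])[O:5][OH:2])c1>>C[C@@H:8]1[C@@H:9](C)[O:2]1.Fc1cc(F)cc([C:1]([OH:4])=[O:5])c1`

Each of the two reactions drawn here, read from left to right, is an epoxidation of an alkene by a peracid (the Prilezhaev reaction).

The two structures differ at one position: C9 bears a bromine atom in the bromo member and a methyl group in the methyl member. In both members, C8 bears a methyl group, C8 and C9 each carry one hydrogen, and the two substituents on the C8-C9 double bond are drawn trans. The alkene is thus a bromopropene in the bromo member and a butene in the methyl member. The oxidant is common to both: a benzene ring with two fluorine atoms, each meta to the ring carbon that holds the peracid group. In that group C1 is double-bonded to O4 and single-bonded to O5, O5 is joined to O2, and O2 carries H2. Three bonds form, C8-O2, C9-O2 and H2-O4, and two break, O2-O5 and O2-H2. O2 thereby passes from the peracid to the alkene, and H2 passes from O2 to O4. C8-C9 drops to a single bond, C1-O4 drops to a single bond, and O5-C1 rises to a double bond. The varied group thus stands directly on an atom that gains a bond to O2, and its own bond to C9 is kept. One product is an epoxide, a three-membered ring of two carbons and one oxygen, with a bromine and a methyl substituent in the bromo member and two methyl substituents in the methyl member. The other product, in both members, is the difluorobenzoic acid, with the former H2 on O4 and O5 as its carbonyl oxygen.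

Both media use one set of geometries, optimised in the gas phase; at 1.0 kcal/mol or less a gap counts as too close to call; the numbers compared are electronic energies at B3LYP-D3(BJ)/def2-SVP; both members' barriers are counted from the separated molecules.

The bromo member comes to a barrier of 12.8 kcal/mol in the gas phase, the methyl member to one of 8.2 kcal/mol: the two lie 4.6 kcal/mol apart, and the methyl member has the lower barrier.

The barriers in a conductor-like polarizable continuum model of acetonitrile are 11.0 kcal/mol for the bromo member and 6.1 kcal/mol for the methyl member, a gap of 4.9 kcal/mol with the methyl member as the lower.

The barriers move by -1.8 kcal/mol for the bromo member and by -2.1 kcal/mol for the methyl member between the gas phase and the conductor-like model of acetonitrile; with its sign, as the methyl member's barrier less the bromo member's, the gap reads -4.6 kcal/mol and then -4.9 kcal/mol: a move of 0.3 kcal/mol.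

Among 539 counted pairs that 397 reactions of the class form, a gap moves by 0.5 kcal/mol in the median where a barrier moves by 1.7 kcal/mol (sizes alone), and by 1.3 kcal/mol or less in eight pairs of ten; among the 380 pairs with a called gap in the gas phase the order is the same in the conductor-like model of acetonitrile for 320, the other way round for 3 and too close to call for 57; the count takes in this pair too.

Where a further pair of the class comes in, what the gap is in the gas phase serves as the estimate in the conductor-like model of acetonitrile, and eight of ten stay within 1.3 kcal/mol of that; against a gap's 0.5 kcal/mol, a barrier's own median move is 1.7 kcal/mol: twice as much or more; how true the continuum model is lies outside these numbers.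

The gap of this pair moves by 0.3 kcal/mol, which lies within the 1.3 kcal/mol that covers eight cases of ten; the methyl member has the lower barrier in the gas phase and in the conductor-like model of acetonitrile alike: the order holds.

How often such an estimate holds was counted on some computed cases of the class; for further cases it may hold less often.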